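`C12CC[C@H]1[C@]1([C@@]([CH:4]=[O:3])(C[C@@H](CC1)O)CC=2)C.[C:7]1(=[CH:11]COCC1)[N:1]1CCC[C@H]1[C:10](=O)[OH:8]`

A: Three drawn bonds carry this step, C4-C11, O3-H8 and H8-O8, and here they are in place: `C12CC[C@H]1[C@]1([C@@]([CH:4]=[O:3])(C[C@@H](CC1)O)CC=2)C.[C:7]1(=[CH:11]COCC1)[N:1]1CCC[C@H]1[C:10](=O)[OH:8]>>[O-:8][C:10]([C@@H]1CCC/[N+:1]1=[C:7]1/CCOC[C@H:11]1[C@H:4]([C@]12C[C@H](O)CC[C@@]2(C)[C@H]2C(CC2)=CC1)[OH:3])=O`.

B: Which of them form?

A: C4-C11 and O3-H8 form, and H8-O8 breaks. C4 is the aldehyde carbon of the substrate and O3 is its oxygen. In the pyranone proline enamine, C11 is the ring carbon doubly bonded to C7, and C7 carries N1. H8 is bonded to O8 in the carboxylic acid group. The drawing shows an addition of a proline enamine to an aldehyde.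

B: What else changes between the two drawings?

A: C7-C11 becomes single, N1-C7 becomes double, and C4-O3 turns into a single bond. The product carries a positive charge on N1 and a negative charge on O8.

B: Then two things are open. How high is the saddle point, and what does "the barrier" mean when one saddle point can be quoted as several numbers?

A: We fix the terms: values are gas-phase electronic energy, measured from the separate molecules, unless said otherwise. The source of both energies and geometries is OrbMol v2, a neural network potential. The calculation gives the step a 9.7 kcal/mol barrier, in electronic energy, above the isolated molecules. The path was traced from one starting conformer.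

B: That figure is bare electronic energy. What does the kind of energy do to it?

A: The barrier counted from the isolated molecules rises by 17.1 kcal/mol once free energy (low modes treated after Grimme, 1 atm and 298 K) replaces electronic energy.

B: What are those low modes?

A: Each vibration's entropy is placed between that of a harmonic oscillator and that of a free rotor, the softer vibrations lying nearer the rotor, while zero-point energy and enthalpy stay harmonic.

B: And the barrier itself in free energy?

A: The free-energy figure comes to a 26.8 kcal/mol barrier, in free energy, above the separated molecules.

B: Where else can the count begin?

A: Counting from the two partners' complex instead of the separated molecules adds 12.0 kcal/mol to the electronic barrier. The same saddle point carries a 21.7 kcal/mol barrier, in electronic energy, above the complex of the two partners. Beside it stands a 24.1 kcal/mol barrier, in free energy, above the partners' complex.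

B: And the product side?

A: This step has a reaction energy of 9.6 kcal/mol, in electronic energy, from one end of the path to the other (counted from the reactants' complex, not from the separated molecules). The potential aims to copy ωB97M-V with def2-TZVPD. The energy of the saddle point was lowered by three tenths of a kcal/mol, to match DFT on steps of this kind. The electronic energies include no zero-point energy, and a hydrogen moves in this step.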